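I start with what hangs on the reacting atoms, and the drawing for that is `C=[C:7](O)[O:2]/[N:4]=C\N>>C=[C:7](O)/[N+:4](=C/N)[O-:2]`. In this step a carbon-nitrogen bond forms and a carbon-oxygen bond breaks; the steps of its class, steps that start from one molecule, taken from two public data sets and computed anew, all share this pattern of bonds between the same elements. Of a structure only the changing bonds, and which of them have an atom in common, decide on membership; 10 non-hydrogen atoms is the largest member's size. The starting material is a small open chain with no formal charges. C7 is one carbon of a carbon-carbon double bond with a methylene end, and it also carries a hydroxyl group and O2, which puts two oxygens on that carbon. O2 is the link in the middle of the chain, bonded to C7 on one side and to N4 on the other, and it bears no hydrogen. N4 has O2 as one neighbour and a double bond to a carbon as the other, and that carbon carries an amino group. The three atoms that matter stand in a row as C7, O2, N4, with O2 between the two atoms of the new bond. In this step C7-O2 breaks and C7-N4 forms, and C7 is the atom the two bonds have in common. What is new in the product is the direct link from C7 to nitrogen. N4 now bears C7, O2 and its doubly bonded carbon, with a formal positive charge. O2 is bonded to N4 alone and has a formal negative charge. The two barriers told here count from the minimum at the reactant end of the path; in this class one molecule passes through the saddle point; all at B3LYP-D3(BJ)/def2-SVP in the gas phase, the geometries and harmonic frequencies too. The zero-point energy is the vibrational energy left at absolute zero; the saddle point's share less the starting point's is added to the electronic barrier. This step's barrier: 66.3 kcal/mol in electronic energy, 64.6 kcal/mol with zero-point energy; the correction is -1.7 kcal/mol. -1.9 kcal/mol is the median correction over 111 of the class's steps, and -2.2 kcal/mol to -1.4 kcal/mol holds four in five of them; the step told here lies inside that range. To estimate a further step of this class, take 1.9 kcal/mol off its electronic barrier and expect to be within 0.5 kcal/mol, as for at least four in five counted steps. 66.3 kcal/mol less 1.9 kcal/mol leaves 64.4 kcal/mol; computed: 64.6 kcal/mol; the gap, 0.2 kcal/mol, lies inside the margin.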